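Let us begin with what sits on the reacting atoms. On the ketene side, take the bromo member's `O=[C:2]=[CH:9]Br` as your example. You have C2, the central carbon, which carries its own oxygen and a double bond to C9. You also have C9, which carries one hydrogen and the group that varies. On the other side stands the aldehyde `[O:5]=[CH:3]CC1CCCC1`, the partner in all four members. Its C3 carries one hydrogen, a double bond to O5 and a methylene group that leads on to a cyclopentyl ring.

Which bonds change? Two bonds form, C9-C3 and C2-O5. C9-C2 drops to a single bond, and C3-O5 drops to a single bond. The product as drawn holds a four-membered ring of three carbons and one oxygen. In that ring C2 keeps its own oxygen as a carbonyl group and is bonded to O5, while C3 is bonded to O5, to C9, to its hydrogen and to the methylene group. Written out for the bromo member, the step is `O=[C:2]=[CH:9]Br.C1CCC(C[CH:3]=[O:5])C1>>O=[C:2]1[C@H:9](Br)[C@@H:3](CC2CCCC2)[O:5]1`.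

What differs from member to member? Only the group on C9. Beside the bromo ketene you have `O=[C:2]=[CH:9]Cl` with chlorine, `O=[C:2]=[CH:9]F` with fluorine and `C[CH:9]=[C:2]=O` with a methyl group. Three members therefore put a halogen atom on C9, and the methyl member puts a carbon there. In every member the group stands on the carbon that takes up the new bond to C3, and one atom away from C2.

What would you guess from these drawings alone? The forecaster reasoned that the decisive event would be the attack of O5 on the electrophilic C2. It reasoned that a group making C2 poorer in electrons should lower the barrier, and that a group pushing electrons into the ketene should raise it. The size of the group should matter less than its electronic influence. The forecaster thought that the methyl group would push electrons in and give the highest barrier. The forecaster argued that all three halogens would pull electrons inductively and also give lone-pair density back. Fluorine was expected to be the strongest at both. Its back-donation should cancel part of its pull. The fluoro member should therefore stand between the heavier halogens and the methyl member. Chlorine was expected to strike the best balance, and the chloro member should have the lowest barrier. Bromine should pull somewhat less than chlorine, which would put the bromo member just behind the chloro member.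

Turn now to the calculation: energies are given in electronic energy at ωB97M-V/def2-TZVP//B3LYP-D3(BJ)/def2-SVP in the gas phase, unless something else is named, and a barrier is counted from the complex of the two partners. The blind forecast that the barriers would rise in the order the chloro member, the bromo member, the fluoro member and the methyl member does not hold: in rising order of the barrier in electronic energy above the complex of the two partners at ωB97M-V/def2-TZVP//B3LYP-D3(BJ)/def2-SVP in the gas phase: the fluoro member, 17.2 kcal/mol; the chloro member, 20.6 kcal/mol; the bromo member, 22.6 kcal/mol; the methyl member, 25.8 kcal/mol. Across the four members you are looking at a range of 8.6 kcal/mol between the lowest and the highest value of the barrier in electronic energy above the complex of the two partners at ωB97M-V/def2-TZVP//B3LYP-D3(BJ)/def2-SVP in the gas phase in the series.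

What else moves from member to member? Take the bonds at the transition state, one quantity at a time. Bond orders are Wiberg bond orders in the IAO basis, at B3LYP-D3(BJ)/def2-SVP. How far has the new carbon-oxygen bond come? In the optimised structures, in rising order of the share of its change in bond order that C2-O5 has made at the transition state: the fluoro member, 40%; the bromo member, 46%, and the chloro member, 51%, and the methyl member, 51%, about the same.

Next look at the carbon-carbon bond between C9 and C3. C9-C3 has covered 22% of the way to its product bond order at the transition state of the fluoro member, and C9-C3 has covered 26% of the way to its product bond order at the transition state of the chloro member. Then C9-C3 has covered 27% of the way to its product bond order at the transition state of the bromo member, and C9-C3 has covered 30% of the way to its product bond order at the transition state of the methyl member.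

And the two forming bonds as a pair? On average the two forming bonds stand at 31% of their change in bond order at the transition state of the fluoro member, and on average the two forming bonds stand at 36% of their change in bond order at the transition state of the bromo member. For the remaining pair, on average the two forming bonds stand at 39% of their change in bond order at the transition state of the chloro member, and on average the two forming bonds stand at 40% of their change in bond order at the transition state of the methyl member.

How evenly do the bonds change? The calculation arrives at a synchronicity of 0.68 at the transition state of the chloro member and a synchronicity of 0.71 at the transition state of the fluoro member. The other two members show a synchronicity of 0.73 at the transition state of the bromo member and a synchronicity of 0.75 at the transition state of the methyl member.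

Where does each transition state sit on its path? The transition state of the fluoro member is early, the transition state of the chloro member is early and the transition state of the bromo member is early. The transition state of the methyl member is central.

One quantity remains, the energy between the two ends of the path. Computed over the four members, in rising order of the reaction energy in electronic energy between the minima at the two ends of the path at ωB97M-V/def2-TZVP//B3LYP-D3(BJ)/def2-SVP in the gas phase: the fluoro member, -39.3 kcal/mol; the chloro member, -34.2 kcal/mol; the methyl member, -31.6 kcal/mol, and the bromo member, -31.2 kcal/mol, about the same. Does the reaction energy go along with the barrier here? Among the four members, in every pair that differs in both, the lower barrier in electronic energy above the complex of the two partners at ωB97M-V/def2-TZVP//B3LYP-D3(BJ)/def2-SVP in the gas phase goes with the lower reaction energy between the minima at the two ends of the path; in one further pair the barrier differs though the reaction energy does not.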